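`C[CH:3]=[N+:9]=[N-:4].C[C:8]#[C:5]C(F)(F)F>>C[C@@H:3]1[N:9]=[N:4][C:8](C)=[C:5]1C(F)(F)F`

`C[CH:3]=[N+:9]=[N-:4].CC[C:5]#[C:8]C>>CC[C:5]1=[C:8](C)[N:4]=[N:9][C@H:3]1C`

One class holds both reactions shown: taken from left to right as drawn, either one is a 1,3-dipolar cycloaddition of a diazo compound to an alkyne.

In both the trifluoromethyl member and the ethyl member, the left-hand side holds the same diazo compound: C3 carries a methyl group and a hydrogen and is double-bonded to N9, and N9 is double-bonded to the terminal N4, with a formal positive charge on N9 and a formal negative charge on N4. The second molecule on that side is an alkyne whose triple bond joins C8 and C5, and C8 carries a methyl group. The right-hand side of each reaction is one molecule, a five-membered ring of C3, N9, N4, C8 and C5. Two bonds form, C3-C5 and N4-C8, and they close the ring. C3-N9 drops to a single bond. C5-C8 is triple on the left-hand side and double on the right-hand side. Every pair of atoms bonded on the left-hand side stays bonded on the right-hand side, and the formal charges are gone. The one group that differs stands on C5: a trifluoromethyl group in the trifluoromethyl member, an ethyl group in the ethyl member. On both sides it sits directly on an atom whose bonds change, an alkyne carbon on the left-hand side and a ring carbon on the right-hand side.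

Structures are not part of the comparison: reactants and products are those optimised at B3LYP-D3(BJ)/def2-SVP for both levels; both reaction energies are defined alike: the difference between the separate, relaxed molecules of the two sides, with the left-hand side subtracted; neither the kind of energy nor the medium changes: each number is an electronic reaction energy in the gas phase; two reaction energies within 1.0 kcal/mol of each other are too close to call; otherwise the more negative one is named as the lower.

The trifluoromethyl member's reaction energy at B3LYP-D3(BJ)/def2-SVP amounts to -59.6 kcal/mol, the ethyl member's to -54.9 kcal/mol: a difference of 4.7 kcal/mol, and the trifluoromethyl member lies lower.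

At B3LYP-D3(BJ)/def2-TZVP, -53.6 kcal/mol is computed as the reaction energy of the trifluoromethyl member, -50.3 kcal/mol as that of the ethyl member, so that the trifluoromethyl member lies 3.3 kcal/mol lower.

The ethyl member's reaction energy less the trifluoromethyl member's equals the energy of an exchange on paper, in which the ethyl member's reaction runs forwards and the trifluoromethyl member's backwards.

Putting B3LYP-D3(BJ)/def2-TZVP in place of B3LYP-D3(BJ)/def2-SVP shifts the trifluoromethyl member's reaction energy by +6.0 kcal/mol and the ethyl member's by +4.6 kcal/mol; that takes the difference from +4.7 kcal/mol to +3.3 kcal/mol: a change of 1.4 kcal/mol.

From 491 reactions of this class 566 pairs were formed and counted: signs aside, the median is 5.3 kcal/mol for a reaction energy's shift and 0.6 kcal/mol for a difference's change, and 1.2 kcal/mol bounds the change in eight pairs out of ten; a lower member is named at B3LYP-D3(BJ)/def2-SVP in 448 pairs; at B3LYP-D3(BJ)/def2-TZVP that member stays lower in 390, gives way in 3, and the call is too close in 55; the pairs counted for the class include this pair.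

For a pair of the class that was not counted, estimate the difference at B3LYP-D3(BJ)/def2-TZVP by the one at B3LYP-D3(BJ)/def2-SVP; eight times out of ten the two lie within 1.2 kcal/mol; the lower member stays the lower in 390 of 448 pairs that can be ranked; a difference changes by 0.6 kcal/mol in the median, a reaction energy on its own shifts by 5.3 kcal/mol: at least twice as much; what is measured is the change of level, not the error of either level.

The rule, applied to this pair, misses by 1.4 kcal/mol, outside the 1.2 kcal/mol allowed; and the trifluoromethyl member keeps the lower reaction energy from B3LYP-D3(BJ)/def2-SVP to B3LYP-D3(BJ)/def2-TZVP.

How often such an estimate holds was counted on some computed cases of the class; for further cases it may hold less often.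

B3LYP-D3(BJ)/def2-TZVP puts the reaction energies too high: on the same geometries ωB97M-V/def2-TZVP gives -62.4 kcal/mol for the trifluoromethyl member and -58.2 kcal/mol for the ethyl member.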